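In `[H]/[N:8]=[CH:4]/OC.O[CH2:9][CH2:3][OH:2]>>CO[CH:4]([NH2:8])[CH2:9]O.[O:2]=[CH2:3]` the bonds that have to form are C9-C4 and H2-N8, and the bonds that have to break are C9-C3 and O2-H2. A class means here the same pattern of bonds that form, break or change their order, between the same elements; its members are steps of two public data sets, computed anew.

Two molecules react. The one with the nitrogen, `[H]/[N:8]=[CH:4]/OC`, is methyl formimidate. Its imine carbon C4 bears a hydrogen and a methoxy group, attached through the methoxy oxygen, and it has a double bond to N8. N8 bears one hydrogen of its own, and that hydrogen has no part in the bond changes.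

The other molecule, `O[CH2:9][CH2:3][OH:2]`, is ethylene glycol, a chain of two carbons with a hydroxyl group on each end. C3 bears two hydrogens and the oxygen O2, and O2 bears the hydrogen H2. C9 bears two hydrogens and the second hydroxyl group, whose oxygen and hydrogen carry no reacting label. C9-C3 is the one carbon-carbon bond of the glycol, and the step cuts the molecule in two at that bond.

All of this happens in the same step. The reacting atoms C9, C3, O2, H2, N8 and C4 form a ring of six atoms at the saddle point.

Two molecules come out. In `CO[CH:4]([NH2:8])[CH2:9]O` the new C9-C4 bond gives C4 a hydroxymethyl group beside its methoxy group and its hydrogen. C4-N8 drops to a single bond, and the new H2-N8 bond makes N8 an amino nitrogen with two hydrogens. The other product is formaldehyde, `[CH2:3]=[O:2]`: C3-O2 rises to a double bond, and C3 keeps its two hydrogens.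

The geometries come from B3LYP-D3(BJ)/def2-SVP; the barriers, electronic energies in the gas phase, count from the separated molecules. This step's barrier is 67.5 kcal/mol at M06-2X/def2-TZVP and 68.2 kcal/mol at ωB97M-V/def2-TZVP: it moves by +0.7 kcal/mol. Among the 130 steps of its class computed alike the median move is +0.6 kcal/mol; between -0.6 kcal/mol and +1.4 kcal/mol lie eight of ten: this step lies inside that span. What to allow for on a next step of this class computed alike: 1.2 kcal/mol around the barrier at M06-2X/def2-TZVP with the class's median added, as in eight of ten or more of these steps. On this step itself 67.5 kcal/mol with the median added gives 68.1 kcal/mol, 0.1 kcal/mol from the 68.2 kcal/mol at ωB97M-V/def2-TZVP: within that allowance; without the median added the miss is 0.7 kcal/mol; this step is one of the 130 steps counted.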